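For the step `CC[c:4]1o[cH:5][cH:2][cH:8]1.FC(F)C[CH:6]=[O:3]>>CC[C@:4]12O[C@H:5]([CH:2]=[CH:8]1)[C@H:6](CC(F)F)[O:3]2`, how high is the barrier, and how far does that number differ from level to level on one set of optimised geometries?

The five-membered ring of `CC[c:4]1o[cH:5][cH:2][cH:8]1` holds one oxygen, and the two carbons next to that oxygen differ: C4 carries an ethyl group, while C5 carries a hydrogen. The partner `FC(F)C[CH:6]=[O:3]` is an aldehyde: C6 carries a hydrogen and a methylene group, that methylene carries a difluoromethyl group, and O3 is the doubly bonded oxygen. Two bonds form: C5-C6 forms between the ring carbon with the hydrogen and the aldehyde carbon, and C4-O3 forms between the ring carbon with the ethyl group and the aldehyde oxygen. C6-O3 drops to a single bond. C5-C2 drops to a single bond, C8-C4 drops to a single bond, and C2-C8 rises to a double bond. In the product `CC[C@:4]12O[C@H:5]([CH:2]=[CH:8]1)[C@H:6](CC(F)F)[O:3]2`, C4 still carries the ethyl group.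

The step drawn here, read from left to right, is a hetero-Diels-Alder reaction of a diene with a heterodienophile.

The saddle point and the minima on both sides were optimised at B3LYP-D3(BJ)/def2-SVP, and every other level is a single point on those geometries. At the saddle point the reacting atoms form a ring of six atoms, and the shape is endo. How high is the barrier at the level of the geometries? What do the other levels give, and on which side of zero does the reaction energy lie at each?

Unless something else is named, an energy here is an electronic energy at B3LYP-D3(BJ)/def2-SVP in the gas phase and a barrier is counted from the separated molecules.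

The calculation assigns the step an 18.4 kcal/mol barrier above the separated molecules, in electronic energy at B3LYP-D3(BJ)/def2-SVP in the gas phase. Between its two sides stands a reaction energy that comes to 0.8 kcal/mol between the separate, relaxed molecules of the two sides, in electronic energy at B3LYP-D3(BJ)/def2-SVP in the gas phase.

The first single point changes the basis set, and there the step has a 17.2 kcal/mol barrier above the separated molecules, in electronic energy at B3LYP-D3(BJ)/6-31G(d)//B3LYP-D3(BJ)/def2-SVP in the gas phase. For the two sides, this single point yields a reaction energy that comes to -1.0 kcal/mol between the separate, relaxed molecules of the two sides, in electronic energy at B3LYP-D3(BJ)/6-31G(d)//B3LYP-D3(BJ)/def2-SVP in the gas phase. From B3LYP-D3(BJ)/def2-SVP to B3LYP-D3(BJ)/6-31G(d)//B3LYP-D3(BJ)/def2-SVP the barrier, counted from the separated molecules, falls by 1.2 kcal/mol; both barriers are in electronic energy in the gas phase.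

The second single point changes both the functional and the basis set, and it gives the step a 20.7 kcal/mol barrier above the separated molecules, in electronic energy at M06-2X/6-311+G(d,p)//B3LYP-D3(BJ)/def2-SVP in the gas phase. Its two sides are separated by a reaction energy that comes to -2.5 kcal/mol between the separate, relaxed molecules of the two sides, in electronic energy at M06-2X/6-311+G(d,p)//B3LYP-D3(BJ)/def2-SVP in the gas phase. From B3LYP-D3(BJ)/def2-SVP to M06-2X/6-311+G(d,p)//B3LYP-D3(BJ)/def2-SVP the barrier, counted from the separated molecules, rises by 2.3 kcal/mol; both barriers are in electronic energy in the gas phase.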